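Look at the two reactants with me, `C[NH:8][CH2:6][C:5](O)=[O:9]` and `C[OH:2]`, and at the one product, `C[O:2][CH2:6][C:5](O)([OH:9])[NH:8]C`. On seeing them, the forecaster thought of a trade of a strong carbonyl double bond and a carbon-nitrogen bond for weaker single bonds. It reasoned that the product should therefore lie well above the reactants.

What has to change between the pictures? Read it off the drawings. C5-N8 forms, O9-H2 forms and C6-O2 forms. O2-H2 breaks and C6-N8 breaks. The carbonyl bond C5-O9 drops to a single bond. The nitrogen sits on the methylene carbon in the reactant and on the former carboxyl carbon in the product, while the methanol oxygen takes the place of nitrogen on C6 and the methanol hydrogen stands on O9. The reacting atoms form a ring of six atoms at the transition state.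

How did the forecaster picture that transition state? The forecaster pictured N8 bridging C5 and C6, with the methanol oxygen expected to approach C6 opposite the departing nitrogen. It reasoned that the proton would have to reach over to O9 in the same arrangement. The forecaster judged that aligning everything at once should cost much energy and should give poor orbital overlap. It thought that the nitrogen would have to attack C5 while its bond to C6 was being stretched. The forecaster expected the two methyl groups to help only slightly. From all this it expected a very high barrier.

And the position of the saddle point? The forecaster reasoned that a strongly uphill step should have a transition state like the product. It expected C6-O2 to be fairly short already, and it expected H2 to be close to O9.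

Now turn to the geometry that the calculation gives. The saddle point shows lengths of 1.51 Å for C5-N8 and 1.69 Å for O9-H2 and 2.01 Å for C6-O2 and 1.02 Å for O2-H2 and 2.01 Å for C6-N8 at the transition state. You need a convention for what comes next: charges are IAO charges and bond orders are Wiberg bond orders in the IAO basis, at B3LYP-D3(BJ)/def2-SVP on the data set's geometries. On how much each bond has changed, the calculation gives that C5-N8 has made 79% of its change in bond order at the transition state, and C6-N8 has made 59% of its change in bond order. For the oxygen on the methylene carbon, C6-O2 has made 36% of its change in bond order. For the proton, O9-H2 has made 20% of its change in bond order, and O2-H2 has made 22% of its change in bond order. The carbonyl is described by C5-O9 with a bond order of 1.29. Over the whole set, the several forming and breaking bonds have made 43% of their change in bond order on average.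

Which comparisons does the calculation allow you? Two of them concern the nitrogen and the proton: at the transition state, O9-H2 is less advanced than C5-N8, and C6-N8 is further along than O2-H2 at the transition state. At the methylene carbon, at the transition state, C6-O2 is less advanced than C6-N8.

How high is the climb? A word on conventions comes before the energies: the level is B3LYP-D3/TZVP in the gas phase and the energies are given in electronic energy, unless something else is named; a barrier is counted from the separate reactants, each as the data set optimised it on its own. The energies are the RGD1 data set's own, at B3LYP-D3/TZVP; the set assigned the saddle point to this reaction with a trained classifier and reports no path followed from it at a DFT level; bond orders and charges are ours, at B3LYP-D3(BJ)/def2-SVP on the data set's geometries. The calculation gives a barrier of 55.7 kcal/mol in electronic energy at B3LYP-D3/TZVP in the gas phase (above the separate reactants, each as the data set optimised it on its own). Between the two sides it gives a reaction energy of 3.6 kcal/mol in electronic energy at B3LYP-D3/TZVP in the gas phase (between the molecules of the two sides, each as the data set optimised it on its own). For the way back it gives a 52.1 kcal/mol reverse barrier in electronic energy at B3LYP-D3/TZVP in the gas phase (above the product as the data set optimised it on its own).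

Now take the guesses one at a time. On the height of the barrier, the blind forecast of 75.0 kcal/mol for the barrier in electronic energy at B3LYP-D3/TZVP in the gas phase (above the separate reactants, each as the data set optimised it on its own) came out 19.3 kcal/mol too high. On where the saddle point lies, the blind forecast that the transition state would be late does not hold: the saddle point is central. On the proton and the carbonyl oxygen, the blind forecast of 1.20 Å for O9-H2 at the transition state came out 0.49 Å too short. On the new bond at the methylene carbon, the forecast of 1.90 Å for C6-O2 came out 0.11 Å too short, which counts as a hit.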